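The two partners are `Br[c:2]1[cH:6][cH:4]o[cH:8]1` and `[CH2:3]=[C:9](C)C=O`. In the five-membered ring of the first, C4 and C8 are the two carbons next to the ring oxygen, C2 carries the bromine and is joined to C8, and C6 lies between C2 and C4. In the second, C9 bears a methyl group and the aldehyde group, while C3 is an unsubstituted methylene end. On the way to `C[C@@:9]1(C=O)[CH2:3][C@@H:8]2O[C@H:4]1[CH:6]=[C:2]2Br` the bonds C4-C9 and C8-C3 form. C6-C2 rises to a double bond, and C9-C3 drops to a single bond. The ring oxygen becomes a bridge between C4 and C8, and C9 ends up with four carbon neighbours. At the transition state the reacting atoms form a ring of six atoms; its shape is exo, with the enal s-cis.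

From the structures alone, the forecaster reasoned that the step passes through a single closed-shell transition state. It reasoned that the aldehyde group on C9 should make the enal a willing partner for the furan. The bromine on C2 was thought to dampen the furan's reactivity slightly. The forecaster judged the methyl group on C9 to be the main complication, and it expected this group to hamper the new bond at C9 and to add to the barrier of an unsubstituted enal. A small further cost was expected from the s-cis form of the enal. For the reaction energy, the forecaster argued that the furan must give up its cyclic stabilisation, and it expected the bridged product to be an uneasy skeleton, so that the energy released should be limited.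

Before any value is quoted, its convention has to be fixed: energies are given in electronic energy at ωB97M-V/def2-TZVP//B3LYP-D3(BJ)/def2-SVP in the gas phase, unless something else is named, and a barrier is counted from the separated molecules. For this saddle point the calculation finds a barrier of 20.6 kcal/mol in electronic energy above the separated molecules at ωB97M-V/def2-TZVP//B3LYP-D3(BJ)/def2-SVP in the gas phase. On the height of the climb, the blind forecast of 23.0 kcal/mol for the barrier in electronic energy above the separated molecules at ωB97M-V/def2-TZVP//B3LYP-D3(BJ)/def2-SVP in the gas phase came out 2.4 kcal/mol too high. The blind forecast of -12.0 kcal/mol for the reaction energy in electronic energy between the separate, relaxed molecules of the two sides at ωB97M-V/def2-TZVP//B3LYP-D3(BJ)/def2-SVP in the gas phase came out 1.1 kcal/mol too high, which counts as a hit.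

The same saddle point yields other values once the level is changed. Set side by side, on the geometries optimised at B3LYP-D3(BJ)/def2-SVP, the saddle point's and those of the minima on both sides, the barrier in electronic energy above the separated molecules in the gas phase comes to 14.8 kcal/mol at B3LYP-D3(BJ)/def2-SVP, 14.2 kcal/mol at B3LYP-D3(BJ)/6-31G(d), 16.8 kcal/mol at M06-2X/6-31G(d), 20.2 kcal/mol at M06-2X/def2-TZVP and 20.6 kcal/mol at ωB97M-V/def2-TZVP. Against the level of the geometry itself, going from B3LYP-D3(BJ)/def2-SVP to B3LYP-D3(BJ)/6-31G(d)//B3LYP-D3(BJ)/def2-SVP, in electronic energy in the gas phase, moves the barrier, counted from the separated molecules, by 0.6 kcal/mol, which counts as about the same. With the other functional, going from B3LYP-D3(BJ)/def2-SVP to M06-2X/6-31G(d)//B3LYP-D3(BJ)/def2-SVP, in electronic energy in the gas phase, raises the barrier, counted from the separated molecules, by 2.0 kcal/mol. In its triple-zeta form, going from B3LYP-D3(BJ)/def2-SVP to M06-2X/def2-TZVP//B3LYP-D3(BJ)/def2-SVP, in electronic energy in the gas phase, raises the barrier, counted from the separated molecules, by 5.3 kcal/mol.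

The medium is the remaining variable covered. For the polar solvent, going from the gas phase to a conductor-like polarizable continuum model of acetonitrile at B3LYP-D3(BJ)/def2-SVP, in electronic energy, lowers the barrier, counted from the separated molecules, by 1.5 kcal/mol, and going from the gas phase to the SMD (solvation model based on density) continuum model of acetonitrile at B3LYP-D3(BJ)/def2-SVP, in electronic energy, lowers the barrier, counted from the separated molecules, by 1.8 kcal/mol. For the nonpolar one, going from the gas phase to a conductor-like polarizable continuum model of toluene at B3LYP-D3(BJ)/def2-SVP, in electronic energy, moves the barrier, counted from the separated molecules, by 0.7 kcal/mol, which counts as about the same. Likewise, going from the gas phase to the SMD (solvation model based on density) continuum model of toluene at B3LYP-D3(BJ)/def2-SVP, in electronic energy, moves the barrier, counted from the separated molecules, by 0.7 kcal/mol, which counts as about the same.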